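A: The forecaster could see the drawn structures, the bonds that change, the level, the medium and the question put to it. It could see no number from the calculation.

B: Then show me what it saw.

A: The step as drawn is `C[C:4]1=[C:3](C)[CH2:6][C:9](=[O:8])[CH2:7]1>>C[C:4]([C:3](C)=[CH2:6])=[CH2:7].[C-:9]#[O+:8]`.

B: Read the left side for me.

A: The reactant is a ketone in a five-membered ring. C3 and C4 are joined by a double bond, and each of them bears a methyl group. C6 and C7 are the two methylene carbons, and each of them ties the carbonyl carbon C9 into the ring.

B: And what has to change?

A: C6-C9 and C7-C9 break. C6-C3 and C4-C7 rise to double bonds, and C3-C4 drops to a single bond. C9 leaves with O8, and C9-O8 rises to a triple bond.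

A: As drawn, from left to right, this step is a cheletropic loss of carbon monoxide from a cyclic ketone to a diene.

B: What did the forecaster make of the height of the climb?

A: It reasoned that breaking two carbon-carbon single bonds in one step would demand a climb, even with allylic stabilisation at both ends.

B: And the two breaking bonds at the top?

A: The forecaster expected a roughly symmetric structure from the symmetry of the molecule. It also expected a small asymmetry, with one of the two bonds stretched slightly past the other.

B: Where on the path should the top lie?

A: The forecaster reasoned that the forward step would be endothermic in electronic energy. It reasoned that both bonds would already be much weakened at the top, so the transition state should be central.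

B: Now the calculation. What does an energy mean from here on?

A: The level is ωB97M-V/def2-TZVP//B3LYP-D3(BJ)/def2-SVP in the gas phase and the energies are given in electronic energy, unless something else is named; a barrier is counted from the reactant at its lowest located minimum.

B: What does the step cost from one side to the other?

A: The calculation puts the step at a 26.0 kcal/mol reaction energy in electronic energy between the separate, relaxed molecules of the two sides at ωB97M-V/def2-TZVP//B3LYP-D3(BJ)/def2-SVP in the gas phase.

B: How does a surrounding medium act on the climb?

A: Going from the gas phase to a conductor-like polarizable continuum model of toluene at B3LYP-D3(BJ)/def2-SVP, in electronic energy, raises the barrier, counted from the reactant at its lowest located minimum, by 1.2 kcal/mol. Next, going from the gas phase to a conductor-like polarizable continuum model of acetonitrile at B3LYP-D3(BJ)/def2-SVP, in electronic energy, raises the barrier, counted from the reactant at its lowest located minimum, by 2.2 kcal/mol. With the other model, going from the gas phase to the SMD (solvation model based on density) continuum model of toluene at B3LYP-D3(BJ)/def2-SVP, in electronic energy, raises the barrier, counted from the reactant at its lowest located minimum, by 3.2 kcal/mol. Finally, going from the gas phase to the SMD (solvation model based on density) continuum model of acetonitrile at B3LYP-D3(BJ)/def2-SVP, in electronic energy, raises the barrier, counted from the reactant at its lowest located minimum, by 4.0 kcal/mol.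

B: How high is the climb across the methods tried?

A: The barrier in electronic energy above the reactant at its lowest located minimum in the gas phase, always with the saddle point and the minima on both sides as optimised at B3LYP-D3(BJ)/def2-SVP, comes to 56.3 kcal/mol at B3LYP-D3(BJ)/def2-SVP, 56.1 kcal/mol at B3LYP/6-31G(d), 54.7 kcal/mol at B3LYP-D3(BJ)/6-31G(d), 61.2 kcal/mol at ωB97X-D/6-311+G(d,p) and 58.5 kcal/mol at ωB97M-V/def2-TZVP. The blind forecast of 51.0 kcal/mol for the barrier in electronic energy above the reactant at its lowest located minimum at ωB97M-V/def2-TZVP//B3LYP-D3(BJ)/def2-SVP in the gas phase lies 7.5 kcal/mol under the calculated value.

B: Now the geometry at the top. What marks it as a saddle point?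

A: The optimised structure has a single imaginary frequency of 517i cm-1.

B: What moves in that mode?

A: C6-C9 makes up 50% of the stretching of the two breaking bonds in the imaginary mode. C7-C9 makes up 50% of the stretching of the two breaking bonds in the imaginary mode.

B: How long do the two bonds get?

A: The ring begins with a C6-C9 distance of 1.53 Å at the reactant end of the path and reaches a C6-C9 distance of 2.10 Å at the transition state. The forecast of 2.15 Å for C6-C9 is 0.05 Å longer than the calculated value and counts as a hit. On the other side, the path runs from a C7-C9 distance of 1.53 Å at the reactant end of the path to a C7-C9 distance of 2.10 Å at the transition state. The forecast of 2.22 Å for C7-C9 is 0.12 Å longer than the calculated value and counts as a hit.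

B: Set the two side by side.

A: C6-C9 at the transition state, 2.10 Å, and C7-C9, 2.10 Å, are about the same.

B: What do the electrons show at that point?

A: The bond orders are of Wiberg's kind, in the IAO basis and the charges are IAO charges, at B3LYP-D3(BJ)/def2-SVP. The two bonds to the carbonyl carbon carry a C6-C9 bond order of 0.42 at the transition state and a C7-C9 bond order of 0.42. The two bonds of the coming diene ends carry a C6-C3 bond order of 1.40 and a C4-C7 bond order of 1.40. The oxygen end shows a C9-O8 bond order of 2.23, and the ring double bond shows a C3-C4 bond order of 1.36.

B: And the charges on the three carbons that lose or hold the departing unit?

A: The carbonyl carbon carries 0.39 e on C9 at the reactant end of the path and 0.20 e on C9 at the transition state. One methylene carbon carries -0.30 e on C6 at the reactant end of the path and -0.28 e on C6 at the transition state. The other carries -0.30 e on C7 at the reactant end of the path and -0.27 e on C7 at the transition state.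

B: How does the path run, and how far has it come at the top?

A: Along the path the bonds change in one stage, and along the path C6-C9 and C7-C9 change together. At the transition state, C6-C9 and C7-C9 are about equally far along. The two breaking bonds have made 57% of their change in bond order on average at the transition state. The blind forecast that the transition state would be central holds: the transition state is central.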